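`C/[N+:6]([CH2-:5])=[CH:3]/[C:7](C)=O.C1COC([C:9]#[CH:8])O1`

The bonds to be made are C3-C9 and C5-C8, and none has to be broken outright, in this reaction: `C/[N+:6]([CH2-:5])=[CH:3]/[C:7](C)=O.C1COC([C:9]#[CH:8])O1>>C[N:6]1[CH2:5][CH:8]=[C:9](C2OCCO2)[C@@H:3]1[C:7](C)=O`. As drawn, from left to right, this step is a 1,3-dipolar cycloaddition of an azomethine ylide to an alkyne.

Reading the drawing the way I read any planned ring construction, I start with who carries what. C3 carries the acetyl group, whose carbonyl carbon is C7, and it is bonded to N6. C5 is the methylene end on that same nitrogen, and N6 also carries a methyl group. In the alkyne, C9 bears the dioxolane ring and C8 is the terminal carbon with its hydrogen. So the substituted alkyne carbon C9 is joined to the acetyl-bearing C3, and the terminal carbon C8 is joined to the methylene carbon C5. C9-C8 is drawn triple on the left and double on the right, and C3-N6 goes from double to single. The product is drawn with a new five-membered ring that holds one nitrogen. Going round, its atoms are N6, C5, C8, C9 and C3. C3 is drawn as a stereocentre in the product.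

What I want from a calculation is plain: the height of the climb, where its top lies, and what the whole step is worth. Ground rules come next: here the level is B3LYP-D3(BJ)/def2-SVP in the gas phase, energies are told in electronic energy and a barrier is measured from the complex of the two partners, save where something else is named. As for the bonds, by bond order is meant the Wiberg bond order in the IAO basis, by charge the IAO charge.

Take the two carbon pairs that must join, C3 with C9 and C5 with C8: the point at 3% of the stretch of the path in which the bonds change has an electronic energy at B3LYP-D3(BJ)/def2-SVP in the gas phase of 5.3 kcal/mol above the complex of the two partners, with 2.81 Å for C3-C9 (bond order 0.05), 2.73 Å for C5-C8 (0.07).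

Where does the transition state lie? 30% of the stretch of the path in which the bonds change lies before the transition state. There the acetyl carbonyl group is turned s-cis to the reacting C3-N6 double bond.

How high is the top of the climb? The calculation gives a barrier of 8.5 kcal/mol at B3LYP-D3(BJ)/def2-SVP in the gas phase, in electronic energy, above the complex of the two partners. Right beside it stands a barrier of 9.9 kcal/mol at ωB97M-V/def2-TZVP//B3LYP-D3(BJ)/def2-SVP in the gas phase, in electronic energy, above the complex of the two partners.

How far have the bond changes come at that top? Judged by how far the bond changes have come at the transition state, 21% on average (under 40% early, over 60% late), the transition state is early; the per cent of the stretch says where it lies on the way, which is another measure. Along the whole route, the path runs in one stage.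

Past the top, the atoms to watch are the same four carbons, C3 and C9, C5 and C8: the point at 49% of the stretch of the path in which the bonds change has an electronic energy at B3LYP-D3(BJ)/def2-SVP in the gas phase of 2.9 kcal/mol above the complex of the two partners, with 2.33 Å for C3-C9 (bond order 0.38), 2.03 Å for C5-C8 (0.59). The path goes on beyond the point at 49% of that stretch: the energy there is still 63.9 kcal/mol above the minimum at the product end of the path. The step as a whole carries a -61.0 kcal/mol reaction energy at B3LYP-D3(BJ)/def2-SVP in the gas phase, in electronic energy, between the minima at the two ends of the path.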